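`C[C:4]1=[C:3](c2ccoc2)[C@H:1]2CC[C@@H:6]1[C:9]2=[O:7]`

The bonds to be broken are C1-C9 and C6-C9, and the reaction as drawn is `C[C:4]1=[C:3](c2ccoc2)[C@H:1]2CC[C@@H:6]1[C:9]2=[O:7]>>C[C:4]1=[CH:6]CC[CH:1]=[C:3]1c1ccoc1.[C-:9]#[O+:7]`. I take stock of the left side. It is one molecule. C1 and C6 are the two bridgehead carbons. C9 is the one-atom bridge between them, and O7 sits on C9 as a carbonyl oxygen. C1 is bonded to C3, and C6 is bonded to C4. C3 and C4 share the drawn double bond. C3 carries the furan ring. C4 carries the methyl group. Two methylene groups link C1 to C6 on the other side. Leaving out the carbonyl bridge, the carbon skeleton is a six-membered ring.

Now the right side. It is two molecules. One is carbon monoxide, made of C9 and O7. The other still has the six-membered ring, with the furan ring on C3 and the methyl group on C4. C1 and C6 each carry one hydrogen on both sides of the arrow.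

So I make my list. Nothing new forms between two separate atoms. Four further bonds change their order. C1-C3 rises to a double bond. C4-C6 rises to a double bond. C3-C4 drops to a single bond. C9-O7 rises to the triple bond drawn in carbon monoxide. That list stands.

The step drawn here, read from left to right, is a cheletropic loss of carbon monoxide from a cyclic ketone to a diene.

What is open? How high is the climb? Where along the path does the transition state lie? Where is each of C1-C9 and C6-C9 half changed? Does the path run in one stage or in several? I settle these by walking the path from the reactant end.

By bond order is meant the Wiberg bond order in the IAO basis. Unless something else is named, an energy here is an electronic energy at B3LYP-D3(BJ)/def2-SVP in the gas phase, and a barrier is counted from the minimum at the reactant end of the path.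

I begin with the two bonds to C9 near the start of the stretch. At 4% of the stretch of the path in which the bonds change the electronic energy at B3LYP-D3(BJ)/def2-SVP in the gas phase is 10.5 kcal/mol above the minimum at the reactant end of the path, with C1-C9 at 1.60 Å (bond order 0.88), C6-C9 at 1.68 Å (0.83).

Next I look at the same two bonds at the top of the climb. At 50% of that stretch the energy is 36.7 kcal/mol, with C1-C9 at 2.06 Å (bond order 0.42), C6-C9 at 2.16 Å (0.36). I place that point on the path. The transition state comes at 50% of the stretch of the path in which the bonds change. Judged by how far the bond changes have come, the transition state is central.

Now the height of the climb. The climb comes out as a barrier of 36.7 kcal/mol in electronic energy above the minimum at the reactant end of the path at B3LYP-D3(BJ)/def2-SVP in the gas phase. Beside it stands a barrier of 40.0 kcal/mol in electronic energy above the minimum at the reactant end of the path at ωB97M-V/def2-TZVP//B3LYP-D3(BJ)/def2-SVP in the gas phase.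

I turn to the two bonds one at a time. C1-C9 is half changed at 47% of the stretch of the path in which the bonds change, and C6-C9 is half changed at 42% of that stretch.

What shape does the whole path have? The path runs in one stage.

Then I go to C9 and its two old neighbours at the close of the stretch. At 100% of the stretch of the path in which the bonds change the electronic energy at B3LYP-D3(BJ)/def2-SVP in the gas phase is 21.4 kcal/mol above the minimum at the reactant end of the path, with C1-C9 at 2.63 Å (bond order 0.06), C6-C9 at 2.69 Å (0.05). At 100% of that stretch the path is not yet at its end: the energy there lies 10.8 kcal/mol above the minimum at the product end of the path. The step carries a 10.6 kcal/mol reaction energy in electronic energy between the minima at the two ends of the path at B3LYP-D3(BJ)/def2-SVP in the gas phase.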